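In `C=C/[CH:8]=[CH:4]\[CH:5]=[CH:9]/[CH2:7]c1cccc(C#N)c1>>C=C[CH2:8]/[CH:4]=[CH:5]\[CH:9]=[CH:7]\c1cccc(C#N)c1`, the bond H7-C8 has to form and the bond H7-C7 has to break. C7 is a methylene carbon that carries the cyanophenyl ring, C8 carries a vinyl group, and C9, C5 and C4 link the two. In the same step, C7-C9 and C5-C4 rise to double bonds, while C9-C5 and C4-C8 drop to single bonds. As drawn, from left to right, this step is a [1,5]-sigmatropic hydrogen shift. The saddle point of this shift and the minima on both sides were optimised at B3LYP-D3(BJ)/def2-SVP, and every other level named below is a single point on those geometries. How high does the saddle point stand above the reactant? How far apart are the numbers from level to level? And where does the product lie relative to the reactant?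

What follows is electronic energy at B3LYP-D3(BJ)/def2-SVP in the gas phase wherever nothing else is named, with each barrier counted from the reactant at its lowest located minimum. The calculation finds for the passage of H7 from C7 to C8 a barrier in electronic energy above the reactant at its lowest located minimum at B3LYP-D3(BJ)/def2-SVP in the gas phase that comes to 36.0 kcal/mol. A first single point yields a barrier in electronic energy above the reactant at its lowest located minimum at B3LYP-D3(BJ)/def2-TZVP//B3LYP-D3(BJ)/def2-SVP in the gas phase that comes to 37.6 kcal/mol. Three further single points use one other functional across three basis sets. For the passage of H7, this series opens with a barrier in electronic energy above the reactant at its lowest located minimum at M06-2X/6-31G(d)//B3LYP-D3(BJ)/def2-SVP in the gas phase that comes to 38.5 kcal/mol. Next in the series stands a barrier in electronic energy above the reactant at its lowest located minimum at M06-2X/6-311+G(d,p)//B3LYP-D3(BJ)/def2-SVP in the gas phase that comes to 38.9 kcal/mol. The series closes with a barrier in electronic energy above the reactant at its lowest located minimum at M06-2X/def2-TZVP//B3LYP-D3(BJ)/def2-SVP in the gas phase that comes to 39.4 kcal/mol.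

Now the two ends of the step. The shift of H7 carries a reaction energy in electronic energy between the separate, relaxed molecules of the two sides at B3LYP-D3(BJ)/def2-SVP in the gas phase that comes to 1.2 kcal/mol. The first single point yields a reaction energy in electronic energy between the separate, relaxed molecules of the two sides at B3LYP-D3(BJ)/def2-TZVP//B3LYP-D3(BJ)/def2-SVP in the gas phase that comes to 1.1 kcal/mol. The three basis sets of the other series then give a reaction energy in electronic energy between the separate, relaxed molecules of the two sides at M06-2X/6-31G(d)//B3LYP-D3(BJ)/def2-SVP in the gas phase that comes to 1.0 kcal/mol, a reaction energy in electronic energy between the separate, relaxed molecules of the two sides at M06-2X/6-311+G(d,p)//B3LYP-D3(BJ)/def2-SVP in the gas phase that comes to 1.3 kcal/mol and a reaction energy in electronic energy between the separate, relaxed molecules of the two sides at M06-2X/def2-TZVP//B3LYP-D3(BJ)/def2-SVP in the gas phase that comes to 0.9 kcal/mol.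

Each single-point barrier can now be set against the starting value for this saddle point. Set against B3LYP-D3(BJ)/def2-SVP, B3LYP-D3(BJ)/def2-TZVP//B3LYP-D3(BJ)/def2-SVP raises the barrier, counted from the reactant at its lowest located minimum, by 1.6 kcal/mol, both in electronic energy in the gas phase. Within the second series, set against B3LYP-D3(BJ)/def2-SVP, M06-2X/6-31G(d)//B3LYP-D3(BJ)/def2-SVP raises the barrier, counted from the reactant at its lowest located minimum, by 2.5 kcal/mol, both in electronic energy in the gas phase. Next, set against B3LYP-D3(BJ)/def2-SVP, M06-2X/6-311+G(d,p)//B3LYP-D3(BJ)/def2-SVP raises the barrier, counted from the reactant at its lowest located minimum, by 2.9 kcal/mol, both in electronic energy in the gas phase. Finally, set against B3LYP-D3(BJ)/def2-SVP, M06-2X/def2-TZVP//B3LYP-D3(BJ)/def2-SVP raises the barrier, counted from the reactant at its lowest located minimum, by 3.3 kcal/mol, both in electronic energy in the gas phase.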